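Two bonds have to be made in `O=C1CC[N+:6](=[CH2:4])[N-:5]1.c1csc([C:2]#[CH:9])c1>>O=C1CC[N:6]2[CH2:4][CH:9]=[C:2](c3cccs3)[N:5]12`: C4-C9 and N5-C2. No bond is lost altogether in the drawing: C4-N6 drops to a single bond, and C9-C2, a triple bond on the left, is drawn as a double bond on the right. The step drawn here, read from left to right, is a 1,3-dipolar cycloaddition of an azomethine imine to an alkyne.

One reactant, `[CH2:4]=[N+:6]1CCC(=O)[N-:5]1`, is a five-membered ring that holds a carbonyl group, two methylene groups and two adjacent nitrogen atoms, with a further methylene group outside the ring. Its positive formal charge stands on N6, which carries C4 through the double bond, and its negative formal charge stands on N5, the nitrogen joined to the carbonyl carbon. The other reactant, `[CH:9]#[C:2]c1cccs1`, is a terminal alkyne: C2 bears the thiophene ring and C9 bears the hydrogen. The drawing pairs C4 with C9 and N5 with C2, so the new ring in `O=C1CC[N:6]2[CH2:4][CH:9]=[C:2](c3cccs3)[N:5]12` runs through N6, C4, C9, C2 and N5 and shares both nitrogen atoms with the old ring. The structures leave open how the two new bonds progress along the path and where on it the transition state stands.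

In what comes, charges are IAO charges and bond orders are Wiberg bond orders in the IAO basis. Throughout, the level is B3LYP-D3(BJ)/def2-SVP in the gas phase, the energies are given in electronic energy and a barrier is counted from the complex of the two partners, unless something else is named. The atom pairs to watch are C4 with C9 and N5 with C2. The point at 1% of the stretch of the path in which the bonds change has an electronic energy at B3LYP-D3(BJ)/def2-SVP in the gas phase of 7.9 kcal/mol above the complex of the two partners, with 2.60 Å for C4-C9 (bond order 0.07), 2.80 Å for N5-C2 (0.04).

Where does the transition state lie? The transition state comes at 27% of the stretch of the path in which the bonds change. How high does the path climb there? The calculation assigns it a barrier that comes to 13.4 kcal/mol above the complex of the two partners, in electronic energy at B3LYP-D3(BJ)/def2-SVP in the gas phase. Beside that figure stands a barrier that comes to 18.2 kcal/mol above the complex of the two partners, in electronic energy at ωB97M-V/def2-TZVP//B3LYP-D3(BJ)/def2-SVP in the gas phase.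

Which of the new bonds has come further at that point? At the transition state, N5-C2 is less advanced than C4-C9. How far have C4-C9 and N5-C2 come by the measure of bond order? The two forming bonds have made 26% of their change in bond order at the transition state, on average: by that measure (under 40% early, over 60% late) it is early; where it lies on the way, in per cent of the stretch, is another measure.

Do C4-C9 and N5-C2 change together or one after the other? Along the path C4-C9 changes before N5-C2. On the same scale, C4-C9 reaches half of its change at 33% of the stretch of the path in which the bonds change, and N5-C2 reaches half of its change at 69% of that stretch. Along the path the bonds change in one stage.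

The atoms to look at next are N5 and C2, with C4 and C9 beside them. The point at 75% of the stretch of the path in which the bonds change has an electronic energy at B3LYP-D3(BJ)/def2-SVP in the gas phase of 10.5 kcal/mol below the complex of the two partners, with 1.55 Å for C4-C9 (bond order 0.96), 1.97 Å for N5-C2 (0.61). The point at 75% of that stretch is not the path's end: its energy stands 39.0 kcal/mol above the minimum at the product end of the path. The calculation finds a -49.5 kcal/mol reaction energy between the minima at the two ends of the path, in electronic energy at B3LYP-D3(BJ)/def2-SVP in the gas phase.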